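`FC(F)S[C:8]([O:7][CH2:1][CH:6]=[CH2:9])=[S:4]`

S4-C9 has to be made and O7-C1 has to be broken in `FC(F)S[C:8]([O:7][CH2:1][CH:6]=[CH2:9])=[S:4]>>FC(F)S[C:8](=[O:7])[S:4][CH2:9][CH:6]=[CH2:1]`. The step drawn here, read from left to right, is a concerted [3,3] rearrangement of an O-allylic thiono compound to the S-allylic thiolo compound. In the reactant, C8 carries a double bond to S4, a single bond to O7 and a single bond to a sulfur that bears the difluoromethyl group. O7 holds an allyl chain through its methylene carbon C1; the next carbon, C6, bears one hydrogen and is double-bonded to the methylene end C9. C1 and C9 each carry two hydrogens, and the chain has no other group on it. C8-O7 rises to a double bond and S4-C8 drops to a single bond. C1-C6 rises to a double bond and C6-C9 drops to a single bond. At the saddle point, S4, C8, O7, C1, C6 and C9 form a ring of six atoms in a boat shape. In the product, the new bond S4-C9 ties the allyl chain to sulfur, C1 is the methylene end of the chain's double bond, and C8 bears the carbonyl oxygen O7 and two sulfurs. On geometries from B3LYP-D3(BJ)/def2-SVP throughout: electronic energies in the gas phase, with barriers from the reactant at its lowest located minimum. This step's barrier reads 25.2 kcal/mol at B3LYP/def2-SVP and 23.1 kcal/mol at B3LYP-D3(BJ)/def2-SVP, a move by -2.1 kcal/mol. Over 201 steps of the class, computed alike, that change has a median of -2.2 kcal/mol; its middle eight tenths run from -3.5 kcal/mol to -1.0 kcal/mol: this step lies inside that span. For a next step computed alike expect the barrier at B3LYP-D3(BJ)/def2-SVP within 1.3 kcal/mol of its barrier at B3LYP/def2-SVP plus the class's median: it held in eight of ten or more of these steps. This step's own barriers, 25.2 kcal/mol at B3LYP/def2-SVP and 23.1 kcal/mol at B3LYP-D3(BJ)/def2-SVP, differ by 2.1 kcal/mol; with the median added the sum reads 23.0 kcal/mol and misses by 0.1 kcal/mol: within the allowance. None of the 201 steps counted is this step.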